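`[CH2:4]=[CH:3][CH:9]=[CH2:5].FC[CH:7]=[O:2]>>FC[C@@H:7]1[CH2:4][CH:3]=[CH:9][CH2:5][O:2]1`

`CS(=O)(=O)/[CH:4]=[CH:3]/[CH:9]=[CH2:5].FC[CH:7]=[O:2]>>CS(=O)(=O)[C@@H:4]1[CH:3]=[CH:9][CH2:5][O:2][C@H:7]1CF`

The pair shown is made of two reactions of a single class: each time, from left to right as drawn, a hetero-Diels-Alder reaction of a diene with a heterodienophile.

Notes to self. Both left-hand sides hold the same fluoroacetaldehyde, with its carbonyl C7-O2 and the fluoromethyl group on C7, and both hold a four-carbon diene chain running C4, C3, C9, C5. Each right-hand side is one molecule, a six-membered ring of C7, C4, C3, C9, C5 and O2.

Bond changes, identical for the two reactions: two bonds form, C4-C7 and C5-O2, and neither is there on the left. C3-C9 rises to a double bond. C4-C3 drops to a single bond, C9-C5 drops to a single bond, and C7-O2 drops to a single bond. No pair of atoms bonded on the left ends up unbonded on the right.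

The one changed group is the substituent on C4. The hydrogen member has a hydrogen in that position, so C4 is a methylene end on the left and a ring methylene on the right. The methylsulfonyl member has the methylsulfonyl group there, attached through sulfur. On both sides it sits directly on C4, an atom whose bonds change: on the left that is the end of the diene chain, on the right the ring carbon bonded to C7.

The four numbers rest on the structures optimised at B3LYP-D3(BJ)/def2-SVP; one definition serves both members: right-hand side less left-hand side, taken between the separate, relaxed molecules of the two sides; two reaction energies within 1.0 kcal/mol of each other are too close to call; otherwise the more negative one is named as the lower; only the level changes; the reaction energies stay electronic and in the gas phase.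

The hydrogen member's reaction energy at B3LYP/def2-SVP amounts to -24.7 kcal/mol, the methylsulfonyl member's to -25.6 kcal/mol; neither is named as the lower, since 0.9 kcal/mol is too close to call.

For the reaction energy at B3LYP-D3(BJ)/def2-SVP the calculation returns -30.0 kcal/mol for the hydrogen member and -35.1 kcal/mol for the methylsulfonyl member; the difference comes to 5.1 kcal/mol, and the lower value belongs to the methylsulfonyl member.

The methylsulfonyl member's reaction energy less the hydrogen member's equals the energy of an exchange on paper, in which the methylsulfonyl member's reaction runs forwards and the hydrogen member's backwards.

Putting B3LYP-D3(BJ)/def2-SVP in place of B3LYP/def2-SVP shifts the hydrogen member's reaction energy by -5.3 kcal/mol and the methylsulfonyl member's by -9.5 kcal/mol; with its sign, the difference is -0.9 kcal/mol before and -5.1 kcal/mol after the change, 4.2 kcal/mol apart.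

Within the class (1,499 counted pairs from 1,358 reactions), one reaction energy shifts by 6.8 kcal/mol and a pair's difference by 0.4 kcal/mol (median sizes); in eight pairs out of ten the difference changes by 1.3 kcal/mol at most; for the 1,148 pairs that can be ranked at B3LYP/def2-SVP, the ranking at B3LYP-D3(BJ)/def2-SVP is the same in 1,013, reversed in 6 and too close to call in 129; this pair was itself counted for the class.

If a further pair from the class is to be judged, the difference at B3LYP/def2-SVP is kept as the estimate at B3LYP-D3(BJ)/def2-SVP, with 1.3 kcal/mol either way covering eight cases out of ten; of the 1,148 ranked pairs the ranking survives in 1,013; for a single reaction energy the median shift is 6.8 kcal/mol: at least twice a difference's 0.4 kcal/mol; what is measured is the change of level, not the error of either level.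

Carried over unchanged, this pair's difference would be off by 4.2 kcal/mol, outside the 1.3 kcal/mol allowed; at B3LYP/def2-SVP no lower member can be named, while at B3LYP-D3(BJ)/def2-SVP the methylsulfonyl member lies lower.

How often such an estimate holds was counted on some computed cases of the class; for further cases it may hold less often.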